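Student: Which bonds change in this step, and how far has each one come at the saddle point?

Tutor: Start with the bonds that change in `CC(=O)OC[C:2]1([C:8](=[O:5])[N-:3][Cl:9])CCC1>>CC(=O)OC[C:2]1([N:3]=[C:8]=[O:5])CCC1.[Cl-:9]`: C2-N3 forms, C2-C8 breaks and N3-Cl9 breaks. C8-N3 also rises to a double bond, as the drawn product shows. As drawn, from left to right, this step is a Hofmann rearrangement of an N-haloamide anion to an isocyanate and a halide ion.

Now look at the neighbours. The molecule holds a four-membered carbon ring. C2 belongs to that ring, and it carries C8 and a methylene group bearing the ester group. N3 has the formal negative charge and also holds Cl9. So there are two things to ask. Do these bonds change in a single event, or is there an intermediate on the way? And which of the three has moved furthest at the saddle point?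

Along the path the bonds change in one stage. The optimised structure has 2.13 Å for C2-N3 and 1.74 Å for C2-C8 and 2.42 Å for N3-Cl9 at the transition state. The two bonds that break begin with C2-C8 at 1.54 Å at the reactant end of the path and N3-Cl9 at 1.81 Å. To follow each bond's progress, note that by bond order is meant the Wiberg bond order in the IAO basis, by charge the IAO charge, at B3LYP-D3(BJ)/ma-def2-SVP (with p functions on hydrogen). N3-Cl9 has covered 65% of the way to its product bond order at the transition state, while C2-N3 has covered 23% of the way to its product bond order. C2-C8 has covered 39% of the way to its product bond order. Along the path C2-N3 lags behind N3-Cl9. The three forming and breaking bonds have made 42% of their change in bond order on average at the transition state, and this is a central transition state.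

Where does the electron density go as N3-Cl9 breaks? The chlorine has -0.14 e on Cl9 at the reactant end of the path and -0.71 e on Cl9 at the transition state. Its neighbour has -0.53 e on N3 at the reactant end of the path and -0.34 e on N3 at the transition state.

How high is the climb to that point? For the energies, the level is PBE0-D3(BJ)/def2-TZVP//B3LYP-D3(BJ)/ma-def2-SVP (with p functions on hydrogen) in a conductor-like polarizable continuum model of water, the energies are given in electronic energy and a barrier is counted from the reactant at its lowest located minimum, unless something else is named; the geometries were optimised in that medium too. The calculation gives a 19.5 kcal/mol barrier in electronic energy above the reactant at its lowest located minimum at PBE0-D3(BJ)/def2-TZVP//B3LYP-D3(BJ)/ma-def2-SVP (with p functions on hydrogen) in a conductor-like polarizable continuum model of water. And where does the step end? The path closes with a -37.8 kcal/mol reaction energy in electronic energy between the separate, relaxed molecules of the two sides at PBE0-D3(BJ)/def2-TZVP//B3LYP-D3(BJ)/ma-def2-SVP (with p functions on hydrogen) in a conductor-like polarizable continuum model of water.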